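In `FC(F)(F)O[C:7]1=[CH:1][C@H:4]2CC[C@@H:8]1[C:9]2=[O:2]>>[O+:2]#[C-:9].FC(F)(F)O[C:7]1=[CH:8]CC[CH:4]=[CH:1]1`, C4-C9 and C8-C9 have to break, and no bond forms between atoms that were apart.

The step drawn here, read from left to right, is a cheletropic loss of carbon monoxide from a cyclic ketone to a diene.

What is the reactant? `[O:2]=[C:9]1[C@H:8]2CC[C@@H:4]1[CH:1]=[C:7]2OC(F)(F)F` is a bridged bicyclic ketone with seven ring carbons. C4 and C8 are its bridgeheads, each a stereocentre as drawn and each bearing one hydrogen. Three links run between them: C9 alone, which carries O2 as the ketone oxygen; the pair C1 and C7, joined by a double bond; and a pair of methylene groups.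

What sits at the other reacting atoms? C7 carries the trifluoromethoxy group through its oxygen and is bonded to C8. C1 bears one hydrogen and is bonded to C4. C9 has three bonded neighbours, C4, C8 and O2, and bears no hydrogen.

What happens to the remaining bonds? Four of them change their order. C4-C1 rises to a double bond, and C7-C8 rises to a double bond. C1-C7 drops to a single bond. C9-O2, a double bond in the ketone, rises to the triple bond of carbon monoxide.

What comes out? Two molecules do. The stereocentres at C4 and C8 are gone, and each of these atoms now bears one hydrogen and two ring neighbours. The larger fragment, `FC(F)(F)O[C:7]1=[CH:8]CC[CH:4]=[CH:1]1`, is a six-membered ring holding a diene, with the trifluoromethoxy group still on C7. The other fragment, `[C-:9]#[O+:2]`, consists of C9 and O2.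

Barriers from the reactant at its lowest located minimum, in electronic energy, in the gas phase, on geometries optimised at B3LYP-D3(BJ)/def2-SVP.

From B3LYP-D3(BJ)/def2-SVP to B3LYP-D3(BJ)/def2-TZVP this step's barrier goes from 32.9 kcal/mol to 30.0 kcal/mol: by -2.9 kcal/mol.

For that change the class's median is -3.5 kcal/mol over 378 steps computed alike; eight of ten lie between -4.0 kcal/mol and -2.7 kcal/mol; this step lies inside that span.

In eight of ten or more of these steps the class's median, added to the barrier at B3LYP-D3(BJ)/def2-SVP, gave the barrier at B3LYP-D3(BJ)/def2-TZVP to within 0.8 kcal/mol: on a next step of the class computed alike allow for that much.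

Held against this step: the sum, 29.4 kcal/mol, lies 0.6 kcal/mol from the barrier at B3LYP-D3(BJ)/def2-TZVP, 30.0 kcal/mol: inside the allowance.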